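Look at the step as drawn, and keep your eye on the labelled atoms: `C=C/[CH:9]=[N+:4](/C)[O-:7].FC(F)(F)[C:5]1=[CH:6]CCC1>>C=C[C@@H:9]1[N:4](C)[O:7][C@@H:6]2CCC[C@:5]12C(F)(F)F`. What stands on the reacting atoms? C9 carries a vinyl group and one hydrogen, and it is double-bonded to N4. N4 bears a methyl group and a positive formal charge, and next to it stands O7 with a negative formal charge. On the other molecule, C5 carries the trifluoromethyl group, and C6, its partner in the double bond, carries one hydrogen. Both of these atoms belong to a ring of five carbons.

Which bonds must change? Compare the two sides and you find that two bonds form: C9-C5 is a new bond, and O7-C6 is a new bond. C9-N4 drops to a single bond, and C5-C6 drops to a single bond.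

The step drawn here, read from left to right, is a 1,3-dipolar cycloaddition of a nitrone to an alkene. The group on the reacting carbon of the ring sits under the dipole's middle atom, and the ring that holds the reacting double bond points away from that atom.

At the saddle point the reacting atoms form a ring of five atoms: C9, N4, O7, C6 and C5. That saddle point and the minima on both sides were optimised at B3LYP-D3(BJ)/def2-SVP, and every other level you meet here is a single point on those geometries. How high is the saddle point at each level? How far does the number differ from one level to the next? Before any energy, the ground rules: here the level is B3LYP-D3(BJ)/def2-SVP in the gas phase, energies are told in electronic energy and a barrier is measured from the separated molecules, save where something else is named.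

What does leaving the geometry's own level do to the barrier? In the calculation, with B3LYP-D3(BJ)/def2-SVP as the reference, M06-2X/6-311+G(d,p)//B3LYP-D3(BJ)/def2-SVP gives a barrier, counted from the separated molecules, that is 2.9 kcal/mol higher, in electronic energy in the gas phase. Now take a level with the same basis set as that one and another method. Here, with B3LYP-D3(BJ)/def2-SVP as the reference, ωB97X-D/6-311+G(d,p)//B3LYP-D3(BJ)/def2-SVP gives a barrier, counted from the separated molecules, that is 5.6 kcal/mol higher, in electronic energy in the gas phase. The last level has that second method with another basis set. For it, with B3LYP-D3(BJ)/def2-SVP as the reference, ωB97X-D/def2-TZVP//B3LYP-D3(BJ)/def2-SVP gives a barrier, counted from the separated molecules, that is 8.7 kcal/mol higher, in electronic energy in the gas phase.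

And the barriers themselves, in the same order? One set of structures, the saddle point and the minima on both sides as optimised at B3LYP-D3(BJ)/def2-SVP, gives a barrier in electronic energy above the separated molecules in the gas phase of 5.9 kcal/mol at B3LYP-D3(BJ)/def2-SVP, 8.8 kcal/mol at M06-2X/6-311+G(d,p), 11.5 kcal/mol at ωB97X-D/6-311+G(d,p) and 14.6 kcal/mol at ωB97X-D/def2-TZVP.

Now the two ends of the path. Where do the two sides of the drawn step lie relative to one another? You start from a reaction energy of -28.2 kcal/mol in electronic energy between the separate, relaxed molecules of the two sides at B3LYP-D3(BJ)/def2-SVP in the gas phase. Next to it stands a reaction energy of -34.3 kcal/mol in electronic energy between the separate, relaxed molecules of the two sides at M06-2X/6-311+G(d,p)//B3LYP-D3(BJ)/def2-SVP in the gas phase. Then comes a reaction energy of -30.5 kcal/mol in electronic energy between the separate, relaxed molecules of the two sides at ωB97X-D/6-311+G(d,p)//B3LYP-D3(BJ)/def2-SVP in the gas phase. The last of the four is a reaction energy of -28.0 kcal/mol in electronic energy between the separate, relaxed molecules of the two sides at ωB97X-D/def2-TZVP//B3LYP-D3(BJ)/def2-SVP in the gas phase.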